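As drawn in `c1coc([C:1]2=[CH:5][C@@H:8]([SiH3:2])[CH:6]=[CH:9]2)c1>>c1coc([C:1]2=[CH:9][C@H:6]([SiH3:2])[CH:8]=[CH:5]2)c1`, a silyl group and a hydrogen sit on C8, and a furyl group sits on C1. C1 is joined to C5, and C5 is joined to C8.

The step drawn here, read from left to right, is a [1,5]-sigmatropic shift of a silyl group around a cyclopentadiene ring.

What is the reactant? `[SiH3:2][C@H:8]1[CH:6]=[CH:9][C:1](c2ccco2)=[CH:5]1` has a carbocycle of five atoms, C1, C5, C8, C6 and C9, and a furan ring hangs from it. The furan is attached through its carbon next to the ring oxygen, and this carbon is bonded to C1. The carbocycle holds two double bonds, C1-C5 and C6-C9. C8 is its one saturated carbon, bonded to C5 and to C6 and carrying silicon as Si2. C5, C6 and C9 each bear one hydrogen, and C1 bears none.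

Which bonds are lost? Si2-C8 breaks, and C8 keeps its hydrogen. C6-C9 drops to a single bond. C1-C5 drops to a single bond.

What is new in the product, `[SiH3:2][C@@H:6]1[CH:8]=[CH:5][C:1](c2ccco2)=[CH:9]1`? Between silicon and C6 a new bond appears: Si2-C6 forms. C6 now bears the silyl group and its hydrogen, and it is the saturated carbon of the ring. C8-C5 rises to a double bond, and C9-C1 rises to a double bond. The furyl group stays on C1.

How do the two molecules relate as drawn? Without their labels, the two structures differ at the silicon-bearing stereocentre alone, and they are mirror images of each other.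

Gas phase, electronic energies, barriers from the reactant at its lowest located minimum; the geometries come from B3LYP-D3(BJ)/def2-SVP. This step's barrier is 14.9 kcal/mol at B3LYP-D3(BJ)/def2-SVP and 14.8 kcal/mol at B3LYP-D3(BJ)/def2-TZVP: it moves by -0.1 kcal/mol. That move has a median of -0.1 kcal/mol in its class (212 steps computed alike) and runs from -0.5 kcal/mol to +0.3 kcal/mol in eight of ten: this step lies inside that span. Between B3LYP-D3(BJ)/def2-SVP and B3LYP-D3(BJ)/def2-TZVP the class's median move is small, -0.1 kcal/mol: on a next step of this class computed alike it is the allowance that counts: 0.4 kcal/mol around the barrier at B3LYP-D3(BJ)/def2-SVP with the median added, as in eight of ten or more of these steps. On this step itself 14.9 kcal/mol with the median added gives 14.8 kcal/mol, 0.0 kcal/mol from the 14.8 kcal/mol at B3LYP-D3(BJ)/def2-TZVP: within that allowance.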